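Groups on the reacting atoms, read off `O=[C:2]=[CH:7]/[CH:5]=[CH:3]\[CH:4]=[CH:1]/OC(F)(F)F>>O=[C:2]1[CH:7]=[CH:5][CH:3]=[CH:4][C@@H:1]1OC(F)(F)F`: C1 carries one hydrogen and, through oxygen, the trifluoromethoxy group, while C2 is the central carbon of the ketene, with its own oxygen and a double bond to C7. As drawn, from left to right, this step is a six-electron ring closure of a dienylketene to a cyclohexa-2,4-dienone. Between the two reacting atoms runs the chain C7, C5, C3, C4, one hydrogen on each carbon, with double bonds at C5-C3 and C4-C1. Worth noting for myself: C5-C3 is drawn cis, with C7 and C4 on the same side, and C4-C1 is drawn cis too, with C3 and the oxygen of the trifluoromethoxy group on the same side. The one bond that forms is C2-C1, joining the two ends of the chain. C2-C7, C5-C3 and C4-C1 each drop to a single bond. C7-C5 and C3-C4 each rise to a double bond. New in `O=[C:2]1[CH:7]=[CH:5][CH:3]=[CH:4][C@@H:1]1OC(F)(F)F` is the six-membered carbon ring closed by C2-C1: C2 is now a ring ketone carbon, and C1 is a saturated ring carbon bearing hydrogen and the trifluoromethoxy group, a stereocentre as drawn. Counted from the minimum at the reactant end of the path: electronic energies, gas phase, geometries from B3LYP-D3(BJ)/def2-SVP throughout. Between B3LYP-D3(BJ)/def2-SVP and B3LYP-D3(BJ)/def2-TZVP this step's barrier moves by +1.1 kcal/mol: from 18.2 kcal/mol to 19.3 kcal/mol. The 62 steps of its class computed alike show +1.0 kcal/mol in the median for that change, eight of ten between +0.8 kcal/mol and +1.2 kcal/mol: this step lies inside that span. For a next step computed alike expect the barrier at B3LYP-D3(BJ)/def2-TZVP within 0.2 kcal/mol of its barrier at B3LYP-D3(BJ)/def2-SVP plus the class's median: eight of ten or more of the counted steps lay inside. With nothing added this step's barriers at B3LYP-D3(BJ)/def2-SVP and at B3LYP-D3(BJ)/def2-TZVP lie 1.1 kcal/mol apart; adding the median gives 19.2 kcal/mol and leaves 0.1 kcal/mol: within the allowance. This step is not among the 62 steps counted.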